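`C[C:3]#[N+:8][CH2-:2].C1CC1[N:5]=[CH2:9]`

The bonds to be made are C3-C9 and C2-N5, and none is to be broken: `C[C:3]#[N+:8][CH2-:2].C1CC1[N:5]=[CH2:9]>>C[C:3]1=[N:8][CH2:2][N:5](C2CC2)[CH2:9]1`. As drawn, from left to right, this step is a 1,3-dipolar cycloaddition of a nitrile ylide to an imine.

What are the two molecules? In `C[C:3]#[N+:8][CH2-:2]`, C3 bears a methyl group and a triple bond to the positively charged N8, and N8 bears the negatively charged methylene carbon C2. In `C1CC1[N:5]=[CH2:9]`, N5 bears a cyclopropyl group and a double bond to the methylene carbon C9.

Which end meets which? C2 takes N5, and C3 takes C9. C9-N5 drops to a single bond, and the triple bond at N8 becomes a double bond.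

What is new in `C[C:3]1=[N:8][CH2:2][N:5](C2CC2)[CH2:9]1`? It has a neutral five-membered ring of C3, N8, C2, N5 and C9. C3 now bears the methyl group, C9 and a double bond to N8, while N5 bears the cyclopropyl group, C2 and C9.

The geometries come from B3LYP-D3(BJ)/def2-SVP; the barriers, electronic energies in the gas phase, count from the separated molecules. At B3LYP-D3(BJ)/def2-SVP this step's barrier is 5.0 kcal/mol, at B3LYP-D3(BJ)/def2-TZVP 6.7 kcal/mol: a move by +1.7 kcal/mol. In its class the 31 steps computed alike have a median move of +1.8 kcal/mol; the middle eight tenths reach from +1.3 kcal/mol to +2.7 kcal/mol: this step lies inside that span. The barrier at B3LYP-D3(BJ)/def2-TZVP of a next step computed alike is estimated by its barrier at B3LYP-D3(BJ)/def2-SVP with the class's median added, give or take 0.9 kcal/mol: no fewer than eight of ten counted steps lay within the allowance. Before anything is added, this step's two barriers stand 1.7 kcal/mol apart; the class's median added gives a sum of 6.8 kcal/mol, 0.1 kcal/mol away: within the allowance. This step is itself among the 31 steps counted.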